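What lay before the forecaster? It could see the drawn structures, the bonds that change, the level, the medium and the question put to it. It could see no number of the calculation. The step is `CCC(=O)[C:3](=[CH2:1])[CH2:8][N+:9](C)(C)[O-:4]>>CCC(=O)[C:3]([CH2:1][O:4][N:9](C)C)=[CH2:8]`.

What does the drawing say? N9 carries two methyl groups and the oxygen O4, with a positive formal charge on N9 and a negative one on O4. N9 is joined to C8, C8 is joined to C3, and C3 carries the acyl group and a double bond to the methylene end C1. In the same step C1-O4 forms and C8-N9 breaks, while C1-C3 drops to a single bond and C3-C8 rises to a double bond. The product is neutral, with O4 standing between C1 and N9. The step drawn here, read from left to right, is a [2,3]-Meisenheimer rearrangement of an allylic amine oxide.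

What barrier would someone expect from that drawing? The forecaster reasoned that the acyl group on C3 would help O4 reach C1. It thought that the positive charge on N9 would weaken C8-N9 from the outset. The forecaster inferred a figure for the barrier from these points.

And the look of the transition state? The forecaster pictured both changing bonds at intermediate lengths. It expected C1-O4 to be somewhat shorter than C8-N9. It reasoned that the smaller oxygen would bind to carbon before the nitrogen had departed. The forecaster thought that the strong pull of a downhill step would draw the structure early. It reasoned that bending the allyl system into the ring would keep the structure near the midpoint. The forecaster concluded that the transition state would be central.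

Where do the two bonds stand at the saddle point? The calculation locates that point with a single imaginary frequency of 240i cm-1. For the new bond the optimised structures have C1-O4 at 1.42 Å at the product end of the path and C1-O4 at 1.98 Å at the transition state. The forecast of 2.05 Å for C1-O4 proved 0.07 Å too long, which counts as a hit. For the bond that goes, they have C8-N9 at 1.54 Å at the reactant end of the path and C8-N9 at 1.96 Å at the transition state. The forecast of 2.15 Å for C8-N9 proved 0.19 Å too long.

How far has each bond come? For this question, the charges are IAO charges and the bond orders are of Wiberg's kind, in the IAO basis, at B3LYP-D3(BJ)/def2-SVP. The saddle point has C1-O4 with a bond order of 0.42 at the transition state and C8-N9 with a bond order of 0.49. Among the carbons stand C3-C8 with a bond order of 1.30 and C1-C3 with a bond order of 1.41. C1-O4 stands at 41% of its change in bond order, and C8-N9 stands at 45% of its change in bond order. On average the two forming and breaking bonds stand at 43% of their change in bond order. The blind forecast that the transition state would be central holds: the transition state is central.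

How do the two bonds share the motion across the saddle? C8-N9 and C1-O4 are about equally far along at the transition state. Of the stretching of the two forming and breaking bonds in the imaginary mode, C1-O4 makes up 39%. The path has a single stage.

And the charges on the reacting atoms? The oxide oxygen goes from a charge of -0.70 e on O4 at the reactant end of the path to a charge of -0.48 e on O4 at the transition state. The nitrogen goes from a charge of 0.29 e on N9 at the reactant end of the path to a charge of 0.17 e on N9 at the transition state. The methylene end goes from a charge of -0.22 e on C1 at the reactant end of the path to a charge of -0.13 e on C1 at the transition state, and the carbon that loses the nitrogen goes from a charge of -0.16 e on C8 at the reactant end of the path to a charge of -0.19 e on C8 at the transition state.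

Now the energies. Unless something else is named, barriers are counted from the reactant at its lowest located minimum and given in electronic energy, in the gas phase, at ωB97M-V/def2-TZVP//B3LYP-D3(BJ)/def2-SVP. The step as drawn comes out with a reaction energy of -10.6 kcal/mol at ωB97M-V/def2-TZVP//B3LYP-D3(BJ)/def2-SVP in the gas phase, in electronic energy, between the reactant and the product, each at its lowest located minimum.

What does a surrounding continuum do to the barrier? The barrier, counted from the reactant at its lowest located minimum, rises by 4.2 kcal/mol on the way from the gas phase into a conductor-like polarizable continuum model of acetonitrile, at B3LYP-D3(BJ)/def2-SVP, in electronic energy. The barrier, counted from the reactant at its lowest located minimum, rises by 3.1 kcal/mol on the way from the gas phase into the SMD (solvation model based on density) continuum model of acetonitrile, at B3LYP-D3(BJ)/def2-SVP, in electronic energy. The barrier, counted from the reactant at its lowest located minimum, rises by 2.1 kcal/mol on the way from the gas phase into a conductor-like polarizable continuum model of toluene, at B3LYP-D3(BJ)/def2-SVP, in electronic energy. The barrier, counted from the reactant at its lowest located minimum, rises by 1.1 kcal/mol on the way from the gas phase into the SMD (solvation model based on density) continuum model of toluene, at B3LYP-D3(BJ)/def2-SVP, in electronic energy.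

That leaves the height of the barrier itself. On the geometries optimised at B3LYP-D3(BJ)/def2-SVP, the saddle point's and those of the minima on both sides, the barrier in electronic energy above the reactant at its lowest located minimum in the gas phase comes to 10.0 kcal/mol at B3LYP-D3(BJ)/def2-SVP, 15.3 kcal/mol at M06-2X/6-31G(d), 11.3 kcal/mol at PBE0-D3(BJ)/def2-SVP, 15.6 kcal/mol at ωB97X-D/6-311+G(d,p) and 17.3 kcal/mol at ωB97M-V/def2-TZVP. The blind forecast of 20.0 kcal/mol for the barrier in electronic energy above the reactant at its lowest located minimum at ωB97M-V/def2-TZVP//B3LYP-D3(BJ)/def2-SVP in the gas phase proved 2.7 kcal/mol too high.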